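Notes to self on this one. At the reactant end of the path no bond has started to change, and all the reacting atoms sit in one molecule. The reaction as drawn, with labels on those atoms: `C/[N:8]=[C:2](\c1cccnc1)[N:7]=[N+:6]=[N-:9]>>C[n:8]1[c:2](-c2cccnc2)[n:7][n:6][n:9]1`. The step drawn here, read from left to right, is an azide-tetrazole ring closure.

Left side, atom by atom. C2 is the hub of the molecule and carries three things: a double bond to N8, a single bond to N7, and a pyridine ring, attached through a ring carbon meta to the ring nitrogen. C2 bears no hydrogen. N8 bears a methyl group, and that is its only substituent. N7 is the inner end of the azide group, a chain of three nitrogens: N7 is joined to C2, N6 stands in the middle with the formal plus charge, and N9 stands at the free end with the formal minus charge. Read along the backbone, the five reacting atoms run N8, C2, N7, N6, N9, and the methyl group and the pyridine ring are the only groups on them.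

Right side: a tetrazole, a five-membered ring of four nitrogens and one carbon, with no formal charges drawn. Going round the ring, the order is N8, C2, N7, N6, N9 and back to N8. The methyl group stays on N8 and the pyridine ring stays on C2. Nothing leaves, nothing is added, and product and reactant are isomers. N8 now stands between the methyl group, C2 and N9.

Now the bonds. N8-N9 is the new bond: it joins the two ends of the backbone and closes the ring. It is the only bond that forms as drawn, and none breaks. C2-N7 gains double-bond character, while C2-N8 and N6-N7 drop from double to single bonds in the tetrazole's Kekulé form. N6 and N9 remain bonded to each other on both sides. The pyridine ring sits on C2 throughout, and no bond to its nitrogen changes.

A bond's progress is the share made of its change in Wiberg bond order from end to end of the path; the energies, electronic, in the gas phase, at B3LYP-D3(BJ)/def2-SVP, count from the minimum at the reactant end of the path. This step's barrier is 13.0 kcal/mol and its reaction energy -18.0 kcal/mol. The saddle point in numbers: N8-N9 2.20 Å (bond order 0.32). At the saddle point the forming bond has come 23% of its way; its class, 382 steps computed alike, has a median of 36%, with eight of ten from 23% to 39%: this step lies at the lower edge of that span, within a point of its end. These steps split at their median reaction energy, +0.9 kcal/mol: the half with the lower reaction energies has its saddle points at a median of 25%, the other half at 38%: in this class the bonds have come less far at the saddle points of the steps with the lower reaction energies; this step is of the half with the lower reaction energies. Three classes, computed alike and ordered by their median reaction energies, each with that median and, behind it, the median of how far the bonds have come at its saddle points: a diimide reduction of an alkyne, 67 steps: -89.5 kcal/mol, 15%; a transfer of two hydrogens from an amine borane to a carbonyl group, 97 steps: -15.3 kcal/mol, 38%; this step's class, 382 steps: +0.9 kcal/mol, 36%. On a next step of this step's class allow for 13 points to either side of the class's median: eight of ten or more of its steps lie within that; less far the lower that next step's reaction energy. At the more reliable ωB97M-V/def2-TZVP the median reaction energy for this step's class would be about -5 kcal/mol in place of +0.9 kcal/mol, so over half of the steps counted for it are downhill, not uphill.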